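Let us put the step on the board and read it before we say anything about energies: `O=[N+]([O-])/[CH:5]=[CH:9]/[CH:2]=[CH2:8].Fc1cc(F)cc(C[CH:4]=[O:3])c1>>O=[N+]([O-])[C@H:5]1[CH:9]=[CH:2][CH2:8][C@H:4](Cc2cc(F)cc(F)c2)[O:3]1`. We begin with the chain on the left. The nitro group stands directly on C5, at one end of the four-carbon chain C5, C9, C2, C8. C9 and C2 each carry one hydrogen, and C8, at the far end, is a plain methylene end. Now the second molecule. C4 is the carbonyl carbon, double-bonded to O3 and carrying one hydrogen, and a methylene group links it to a benzene ring with two fluorine atoms.

As drawn, from left to right, this step is a hetero-Diels-Alder reaction of a diene with a heterodienophile. Two bonds form, C8-C4 and C5-O3, and a six-membered ring closes through C5, C9, C2, C8, C4 and O3. The nitro group ends up on C5, the ring carbon bonded to O3. In that ring C2-C9 rises to a double bond, while C8-C2, C9-C5 and C4-O3 each drop to a single bond. The transition state in the calculation is exo, its reacting atoms forming a ring of six atoms.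

So we have three open questions. How high is that saddle point? From which starting point do we count it? And what becomes of the number when we keep the structures and change the level?

What follows is electronic energy at ωB97M-V/def2-TZVP on geometries from B3LYP-D3(BJ)/def2-SVP in the gas phase, with each barrier counted from the separated molecules, wherever nothing else is named. For this saddle point the calculation gives a 26.2 kcal/mol barrier in electronic energy above the separated molecules at ωB97M-V/def2-TZVP//B3LYP-D3(BJ)/def2-SVP in the gas phase.

Now the starting point. The two partners also form a complex, the minimum at the reactant end of the path, and that minimum is a second zero. Counted from there, the same saddle point carries a 32.0 kcal/mol barrier in electronic energy above the complex of the two partners at ωB97M-V/def2-TZVP//B3LYP-D3(BJ)/def2-SVP in the gas phase. And at the level that produced the geometries, how far apart do the two zeros lie? Counted from the complex of the two partners the barrier in electronic energy at B3LYP-D3(BJ)/def2-SVP in the gas phase is 8.5 kcal/mol higher than counted from the separated molecules. The depth of the complex is no sharp number here: in a double-zeta basis close partners borrow each other's basis functions, and that lowers both the complex and the transition state by a few kcal/mol against the separated molecules.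

Let us go back to the separated molecules as our zero and turn to the level of theory. The geometries stay untouched through all of this, and only the energy evaluated on them changes. Keeping the structures of the saddle point and of the minima on both sides as B3LYP-D3(BJ)/def2-SVP gave them, the barrier in electronic energy above the separated molecules in the gas phase is 20.4 kcal/mol at B3LYP-D3(BJ)/def2-SVP, 19.7 kcal/mol at B3LYP-D3(BJ)/6-31G(d), 24.6 kcal/mol at M06-2X/6-311+G(d,p), 26.6 kcal/mol at M06-2X/def2-TZVP and 26.2 kcal/mol at ωB97M-V/def2-TZVP.

We can take these one at a time against the level of the geometries. From B3LYP-D3(BJ)/def2-SVP to B3LYP-D3(BJ)/6-31G(d)//B3LYP-D3(BJ)/def2-SVP the barrier, counted from the separated molecules, moves by 0.7 kcal/mol: the two values count as about the same; both barriers are in electronic energy in the gas phase. Next on the board, from B3LYP-D3(BJ)/def2-SVP to M06-2X/6-311+G(d,p)//B3LYP-D3(BJ)/def2-SVP the barrier, counted from the separated molecules, rises by 4.2 kcal/mol; both barriers are in electronic energy in the gas phase. The third comparison is this one: from B3LYP-D3(BJ)/def2-SVP to M06-2X/def2-TZVP//B3LYP-D3(BJ)/def2-SVP the barrier, counted from the separated molecules, rises by 6.2 kcal/mol; both barriers are in electronic energy in the gas phase.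

Where does the step lead, once the ring is closed? The step shows a -27.5 kcal/mol reaction energy in electronic energy between the minima at the two ends of the path at ωB97M-V/def2-TZVP//B3LYP-D3(BJ)/def2-SVP in the gas phase. The same step has a -23.9 kcal/mol reaction energy in electronic energy between the minima at the two ends of the path at B3LYP-D3(BJ)/def2-SVP in the gas phase.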